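Student: What happens to the cyano group on this imidazole ring, and how do I read the barrier of that step?

Tutor: Start with the drawing, `c1c[nH][c:3]([C:2]#[N:7])n1>>c1c[nH][c:3]([N+:7]#[C-:2])n1`, where the cyano group sits on C3, the ring carbon between the two ring nitrogens. In this step a carbon-nitrogen bond forms and a carbon-carbon bond breaks; the steps of its class, steps that start from one molecule, taken from two public data sets and computed anew, all share this pattern of bonds between the same elements. For the class it counts which bonds change and which of them share an atom, nothing else in the molecule; no member has more than 10 non-hydrogen atoms. The reactant is an imidazole with five ring atoms: C3, those two nitrogens, and two carbons that each carry a hydrogen. Of the two nitrogens next to C3, one carries a hydrogen and the other carries none. The cyano group consists of C2, bonded to C3 by a single bond and to N7 by a triple bond, and N7, the terminal atom of the group, whose sole neighbour is C2. Three atoms take part in the change: C3, C2 and N7. The bond that forms is N7-C3, and the bond that breaks is C2-C3. At the saddle point C3, C2 and N7 form a ring of three atoms. The product is the isocyanide: the new bond links the ring to N7, which now bears a formal positive charge, and C2 is now the terminal atom, bonded to N7 alone and bearing a formal negative charge. In this class one molecule passes through the saddle point; its barriers here are measured from the minimum at the reactant end of the path, at B3LYP-D3(BJ)/def2-SVP, on that level's own geometries and harmonic frequencies, the gas ideal at 1 atm, 298.15 K. To the electronic barrier are added the changes in zero-point energy and thermal enthalpy and the entropy term, which is minus the temperature times the change in entropy. This step's barrier: 59.0 kcal/mol in electronic energy, 57.2 kcal/mol in free energy; the correction is -1.8 kcal/mol. Among 250 steps of this class the correction runs from -3.3 kcal/mol to -1.3 kcal/mol in four cases of five, with -2.0 kcal/mol as its median; the step told here lies inside that range. With only the electronic barrier of a further step in hand: take off 2.0 kcal/mol, keep 1.3 kcal/mol as margin; at least four of five counted steps lay inside. Here: 59.0 kcal/mol less 2.0 kcal/mol leaves 57.0 kcal/mol, against 57.2 kcal/mol computed: 0.2 kcal/mol apart, inside the margin.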